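How high is the barrier of this step, when I keep seeing several numbers for one saddle point?

Let us take it from the structures. Look at what sits on the reacting atoms in `C[CH2:7][OH:5].c1cc(C[CH:3]=[O:1])ccn1>>C[CH:7]=[O:5].c1cc(C[CH2:3][OH:1])ccn1`. C7 carries a methyl group and O5, with H7 among its hydrogens, and O5 holds H5. C3 is a carbonyl carbon, double-bonded to O1, and a methylene group links it to a pyridine ring. Reading across the arrow, H7-C3 and H5-O1 form, while H7-C7 and O5-H5 break. C7-O5 rises to a double bond and C3-O1 drops to a single bond.

As drawn, from left to right, this step is an uncatalysed transfer of two hydrogens from an alcohol to a carbonyl group.

Before any calculation, what could one say? The forecaster reasoned that with no metal, acid or base present the two hydrogens would have to migrate in a neutral ring. It thought that H7-C7 would have to stretch, that the carbonyl would have to pyramidalise and that the two oxygens would have to approach closely. The forecaster expected that distortion to fix the height of the barrier. For the energy of the step, the forecaster reasoned that one alcohol becoming an aldehyde and one aldehyde becoming an alcohol would swap like for like. It argued that the pyridylmethyl group should weakly destabilise its carbonyl and tip the balance a little toward the product side. It expected the step to be close to thermoneutral and very slightly downhill.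

Now we need a convention: energies are given in electronic energy at ωB97M-V/def2-TZVP//B3LYP-D3(BJ)/def2-SVP in the gas phase and a barrier is counted from the separated molecules, unless something else is named. The calculation gives the step a 27.0 kcal/mol barrier in electronic energy above the separated molecules at ωB97M-V/def2-TZVP//B3LYP-D3(BJ)/def2-SVP in the gas phase.

The blind forecast of 40.0 kcal/mol for the barrier in electronic energy above the separated molecules at ωB97M-V/def2-TZVP//B3LYP-D3(BJ)/def2-SVP in the gas phase lies 13.0 kcal/mol over the calculated value.

Next, move the zero of the count. The same saddle point also carries a 33.4 kcal/mol barrier in electronic energy above the complex of the two partners at ωB97M-V/def2-TZVP//B3LYP-D3(BJ)/def2-SVP in the gas phase. Set the two zeros side by side and counted from the complex of the two partners the barrier in electronic energy at B3LYP-D3(BJ)/def2-SVP in the gas phase is 9.7 kcal/mol higher than counted from the separated molecules. One caution: in a basis of this size each partner borrows the other's basis functions once the two are close, which lowers the complex and the transition state by a few kcal/mol against the separated molecules (basis-set superposition).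

Now keep the structures and change only the method that puts an energy on them. One set of structures, the saddle point and the minima on both sides as optimised at B3LYP-D3(BJ)/def2-SVP, gives a barrier in electronic energy above the separated molecules in the gas phase of 18.3 kcal/mol at B3LYP-D3(BJ)/def2-SVP, 26.8 kcal/mol at B3LYP/6-31G(d), 24.6 kcal/mol at M06-2X/6-31G(d), 16.0 kcal/mol at PBE0-D3(BJ)/def2-SVP and 27.0 kcal/mol at ωB97M-V/def2-TZVP. Measured against the geometry's own level, from B3LYP-D3(BJ)/def2-SVP to B3LYP/6-31G(d)//B3LYP-D3(BJ)/def2-SVP the barrier, counted from the separated molecules, rises by 8.5 kcal/mol; both barriers are in electronic energy in the gas phase. The next method compares in the same way: from B3LYP-D3(BJ)/def2-SVP to M06-2X/6-31G(d)//B3LYP-D3(BJ)/def2-SVP the barrier, counted from the separated molecules, rises by 6.3 kcal/mol; both barriers are in electronic energy in the gas phase. From B3LYP-D3(BJ)/def2-SVP to PBE0-D3(BJ)/def2-SVP//B3LYP-D3(BJ)/def2-SVP the barrier, counted from the separated molecules, falls by 2.3 kcal/mol; both barriers are in electronic energy in the gas phase.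

Last, where does the step lead? The path has a reaction energy of -1.4 kcal/mol in electronic energy between the minima at the two ends of the path at ωB97M-V/def2-TZVP//B3LYP-D3(BJ)/def2-SVP in the gas phase. It also has a reaction energy of -1.1 kcal/mol in electronic energy between the minima at the two ends of the path at B3LYP-D3(BJ)/def2-SVP in the gas phase. The step has a reaction energy of -2.9 kcal/mol in electronic energy between the separate, relaxed molecules of the two sides at ωB97M-V/def2-TZVP//B3LYP-D3(BJ)/def2-SVP in the gas phase. The blind forecast of -1.0 kcal/mol for the reaction energy in electronic energy between the separate, relaxed molecules of the two sides at ωB97M-V/def2-TZVP//B3LYP-D3(BJ)/def2-SVP in the gas phase lies 1.9 kcal/mol over the calculated value and counts as a hit.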